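How close can somebody come to the barrier and the bond lengths of this step from the drawn structures alone?

Let us begin with what the forecaster could see, and what not. The forecaster could see the drawn step: `c1ccc2c(ccc(CSc3ncc[c:7](n3)[Cl:2])c2)c1.c1cc(F)cc[c:5]1[O-:4]>>[Cl-:2].c12c(ccc(c1)CSc1n[c:7]([O:4][c:5]3ccc(cc3)F)ccn1)cccc2`. It could also see which bonds change, the level of theory and the medium. It could see no number of the calculation.

The change drawn is an attack by an anionic nucleophile on an aromatic carbon that carries a halogen.

Read the drawing slowly. In the substrate, C7 is a ring carbon that carries Cl2, and its ring holds two nitrogens. In the 4-fluorophenoxide, O4 carries the negative charge and sits on C5. Between the two sides, C7-O4 forms and Cl2-C7 breaks.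

Now follow the forecaster's thinking. It reasoned that attack at C7 should be strongly activated because both ring nitrogens could take up the negative charge. The forecaster thought chloride would be a good leaving group. The forecaster expected a concerted step in the gas phase, with at most a very shallow addition intermediate. It reasoned that chloride would be the much more stable anion in the gas phase, so the transition state should be fairly early. The forecaster reasoned that the phenoxide would be a rather weak nucleophile, so the oxygen should stand well short of a full bond to C7 at the transition state. It expected the carbon-chlorine bond to be noticeably stretched there. It judged that the barrier would cost mainly electronic reorganisation, plus a small penalty for stiffening the bound partners. It thought the ring nitrogens would offset the cost of disturbing the ring.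

Now let us turn to the calculation, one item after the other.

OrbMol v2 (a neural network potential) supplied the energies and geometries. For the energies, the measure is gas-phase free energy (1 atm, 298 K, low modes treated after Grimme), from the two partners' complex.

This step has a barrier that comes to 7.7 kcal/mol. The blind forecast of 11.0 kcal/mol for the barrier ended up 3.3 kcal/mol too high. Across the step as a whole there is a reaction energy that comes to -20.8 kcal/mol between the path's two minima, the products staying together as one complex. Only one starting arrangement and conformer of the partners was followed.

Next comes the geometry, and with it the electrons. Bond orders (Wiberg) and charges are those of GFN2-xTB. Between the two partners, the 4-fluorophenoxide has given up electron density at the transition state, and the substrate has taken up electron density at the transition state.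

Look at the oxygen side now. The saddle point shows a bond order of 0.40 for C7-O4 in the transition structure beside a bond order of 1.24 for C5-O4. The product has a C7-O4 length of 1.35 Å at the product end, and the saddle point has a C7-O4 distance of 1.91 Å at the saddle. The forecast of 1.92 Å for C7-O4 ended up 0.01 Å too long.

That leaves the chlorine side. Here the saddle point shows a bond order of 0.92 for Cl2-C7. The calculation places Cl2-C7 at 1.74 Å at the start of the path and Cl2-C7 at 1.77 Å at the saddle point. The guess of 1.97 Å for Cl2-C7 proved 0.20 Å too long. The potential approximates ωB97M-V with def2-TZVPD. To match DFT on similar steps, the energy of the saddle point was lowered by three tenths of a kcal/mol.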